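The bonds that have to be made and broken in this step stand in the labelled reaction `COC(OC)[C:8]#[N+:4][N-:6][C:3](C)=[O:9]>>COC(OC)[c:8]1[n:4][n:6][c:3](C)[o:9]1`. The step drawn here, read from left to right, is a ring closure of an N-acyl nitrile imine to a 1,3,4-oxadiazole. The reactant, `COC([C:8]#[N+:4][N-:6][C:3](C)=[O:9])OC`, is an open chain with a carbonyl oxygen, O9, at one end and a dimethoxymethyl group at the other, the group standing on C8. In this chain C8 is triply bonded to N4, which carries a formal positive charge, and N6 carries a formal negative charge. The product, `COC(OC)[c:8]1[n:4][n:6][c:3](C)[o:9]1`, is a neutral five-membered ring of two carbons, two adjacent nitrogens and one oxygen. The one new bond is C8-O9: it closes the ring and joins the two ends of the reacting chain, and O9, a terminal oxygen in the reactant, becomes a ring oxygen bonded to two carbons. No bond is lost outright; the remaining changes in the drawing are changes of bond order. Written with alternating double bonds in the ring, C8-N4 drops to a double bond, C3-O9 drops to a single bond, and N6-C3 rises to a double bond. The formal charges on N4 and N6 are gone from the product. At the reacting atoms, C8 bears the dimethoxymethyl group and C3 bears a methyl group. The level is B3LYP-D3(BJ)/def2-SVP in the gas phase, for geometries and harmonic frequencies too; both reaction energies are differences between the reactant and the product, each at its lowest located minimum, product side less reactant side; the class is one in which one molecule becomes another. For this step the calculation gives a reaction energy of -34.0 kcal/mol in electronic energy and of -32.0 kcal/mol with zero-point energy: its correction is +2.0 kcal/mol. Zero-point energy is what vibrations hold even at absolute zero; as many molecules leave as entered, and what changes is how stiff the vibrations are. For the 14,077 computed steps of whatever class in which one molecule becomes another, the largest with 26 non-hydrogen atoms, the correction has a median of 0.0 kcal/mol, and four in five lie between -0.9 kcal/mol and +1.8 kcal/mol; without a class to go by, the estimate is the electronic reaction energy itself, give or take 1.8 kcal/mol. Set apart as this class, 134 counted steps show a median correction of +1.6 kcal/mol, with +1.5 kcal/mol to +1.9 kcal/mol for four in five; this step's own correction lies over that range. To estimate the reaction energy with zero-point energy of a further step of this class, add 1.6 kcal/mol to its electronic reaction energy and allow 0.3 kcal/mol (how far that range reaches from its median); it is the correction's spread that the margin measures: how accurate the reaction energy is at this level is another matter. This step by the coarser rule: -34.0 kcal/mol unchanged, against -32.0 kcal/mol from the calculation, a gap of 2.0 kcal/mol, outside that rule's margin of 1.8 kcal/mol. With the class's median instead, -34.0 kcal/mol plus 1.6 kcal/mol makes -32.4 kcal/mol, 0.4 kcal/mol away from the computed -32.0 kcal/mol, outside the class's margin of 0.3 kcal/mol; of the two the class's rule lands nearer. On the same geometries the more reliable ωB97M-V/def2-TZVP gives this step an electronic reaction energy of -42.3 kcal/mol.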